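`CC[C@@:1]1(C)[C:5](=O)[CH:2]=[C:6]1C`

Starting from the structures alone, how high is the barrier of the step below, where along the path does its transition state lie, and in how many stages does the path run?

C1 carries an ethyl group and a methyl group, and its two ring neighbours are the carbonyl carbon C5 and the alkene carbon C6. C6 carries a methyl group of its own and is doubly bonded to C2, which bears a single hydrogen. C5 bears the carbonyl oxygen and is joined to C2. The drawn reactant therefore holds a four-membered ring.

The step to follow is `CC[C@@:1]1(C)[C:5](=O)[CH:2]=[C:6]1C>>CC/[C:1](C)=[C:6](\C)[CH:2]=[C:5]=O`.

The step drawn here, read from left to right, is an electrocyclic ring opening of a cyclobutenone to a vinylketene.

Comparing the two sides of the drawing, C5-C1 breaks. C6-C1 rises to a double bond. C5-C2 rises to a double bond, and C2-C6 drops to a single bond. The carbon-oxygen bond on C5 is drawn double on both sides, and it stands outside the list of changes. In the drawn product, C1 still carries its ethyl and methyl groups, and C6 keeps its methyl group. C2 keeps its hydrogen and C5 now ends an open chain as the ketene carbon. The drawn reactant has a defined configuration at C1, and the drawn product has a defined geometry at the C6-C1 double bond.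

The forecaster reasoned that the carbonyl group would lower the energy of the developing ketene fragment. It argued that the alkyl groups on C1 and the methyl group on C6 would stabilise the developing double bond. The forecaster judged the height of the barrier from these effects. The forecaster assumed that the opening would release energy. It inferred that the transition state should resemble the reactant, with the C5-C1 bond stretched but the ring still largely intact. The forecaster pictured the bond changes as one smooth event with no intermediate, and it concluded that the path should run in one stage.

The path comes next, read from the reactant end. For the path itself, what follows is electronic energy at B3LYP-D3(BJ)/def2-SVP in the gas phase wherever nothing else is named, with each barrier counted from the minimum at the reactant end of the path. Bond orders are Wiberg bond orders in the IAO basis. Two things describe each point on it: the energy and the state of the bond that breaks.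

What does the breaking bond look like on the way up? For C5-C1, 49% into the stretch of the path in which the bonds change, the electronic energy at B3LYP-D3(BJ)/def2-SVP in the gas phase stands at 29.5 kcal/mol above the minimum at the reactant end of the path; C5-C1 is 2.07 Å long (bond order 0.46).

Where, then, does the transition state lie? The transition state lies at 54% of the stretch of the path in which the bonds change. How does the change in C5-C1 sit on the same scale? C5-C1 is half changed at 48% of that stretch. Concerning that place on the path, the blind forecast that the transition state would be early does not hold: judged by how far the bond changes have come, the transition state is central.

How high is the saddle point? The calculation gives a barrier in electronic energy above the minimum at the reactant end of the path at B3LYP-D3(BJ)/def2-SVP in the gas phase that comes to 29.8 kcal/mol. Beside it stands a barrier in electronic energy above the minimum at the reactant end of the path at ωB97M-V/def2-TZVP//B3LYP-D3(BJ)/def2-SVP in the gas phase that comes to 32.9 kcal/mol. The blind forecast of 30.0 kcal/mol for the barrier in electronic energy above the minimum at the reactant end of the path at B3LYP-D3(BJ)/def2-SVP in the gas phase lies 0.2 kcal/mol over the calculated value and counts as a hit.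

In how many stages does the path run? The blind forecast that the path would run in one stage holds: the path runs in one stage.

Beyond the saddle point the question is what has become of C5-C1. Next on the path, 76% into the stretch of the path in which the bonds change, the electronic energy at B3LYP-D3(BJ)/def2-SVP in the gas phase stands at 25.6 kcal/mol above the minimum at the reactant end of the path; C5-C1 is 2.35 Å long (bond order 0.18). The point at 76% of that stretch is not the path's end: its energy stands 23.2 kcal/mol above the minimum at the product end of the path. The step has a 2.4 kcal/mol reaction energy in electronic energy between the minima at the two ends of the path at B3LYP-D3(BJ)/def2-SVP in the gas phase. At this level the opening is uphill, so the forecaster's assumption that it would release energy does not hold.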